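Dear colleague, how high is the barrier on this step? Here it is, a hydroxynaphthoquinone with a ketone side chain meeting a ruthenium hydride complex: `C[C:6](CCC1=C(O)C(=O)c2ccccc2C1=O)=[O:3].[RuH:1]<-1<-2<-3<-4<-5<-6(<-[cH]7[cH]2[cH]3[cH]6[cH]4[cH]75)[O]CC[NH:5]1C>>C[C@H:6](CCC1=C(O)C(=O)c2ccccc2C1=O)[OH:3].[Ru:1]1<-2<-3<-4<-5<-6(<-[cH]7[cH]6[cH]5[cH]4[cH]3[cH]72)[N:5](CC[O]1)C`

The origin of the structures and energies is the neural network potential OrbMol v2. Read the drawing first. Arrows in the drawing mark atoms through which ligands lend electrons to the metal, and neighbouring carbons with arrows are held side-on as one unit. The step is the reduction of a carbonyl group by a ruthenium hydride and the amine bound beside it. In the starting complex Ru1 holds benzene and an amino alkoxide. Alongside those ligands, Ru1 carries H1 as its hydride. The amino end of the chelate is N5, bonded to Ru1 and bearing H5 and a methyl group, and an ethylene link joins it to the alkoxide oxygen on the metal. On the other partner, the ketone at the end of the side chain is C6 with O3, and a methyl group sits on C6. The quinone ring, fused to a benzene ring, carries a hydroxy group on the carbon beside the side chain. As the drawing has it, C6-H1 and O3-H5 form while Ru1-H1 and N5-H5 break.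

The drawing leaves some things open. Do the two partners sit apart or together? Has the hydride finished its trip when the proton sets off? Does the path halt at an ion pair on its way to the alcohol?

Take the partners first. At the start and at the end the two drawn molecules make up a single complex. No bond lengths are given for the start and the end, as too few were checked. Now the middle of the path, bond by bond. At the saddle point C6-H1 measures 1.21 Å, and at the transition state Ru1-H1 reads 1.89 Å. O3-H5 reads 1.31 Å at the saddle, and N5-H5 comes to 1.19 Å at the saddle. O3-C6 is 1.33 Å at the transition state, and Ru1-N5 measures 2.10 Å in the transition state. The angle Ru1-H1-C6 is 151° at the saddle point, and the angle N5-H5-O3 measures 169° at the saddle point. The hydride still bridges metal and carbon at the saddle point, nearer to carbon, while the proton is on the move. The path runs through to the alcohol, and it is less sure that no ion pair, with the hydride alone moved, lies on the way behind a saddle point of its own. After the step, the side chain ends in a secondary alcohol with C6 as a stereocentre, and Ru1 keeps its benzene, its alkoxide and N5.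

Now the energies. OrbMol v2 approximates ωB97M-V/def2-TZVPD, and a small network trained at this level on like steps corrected its electronic energies. Zero-point energy is not part of the electronic energies, while a hydrogen moves in this step. The zero is the first minimum, with gas-phase electronic energy. The step has an activation barrier of 14.6 kcal/mol. The barrier counts from a single conformer and arrangement of the partners, and a lower one may exist. End minus start is 0.8 kcal/mol, too little to call one the lower.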